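What has to be known first is who stands where while every bond is still as drawn. One partner is `C=C[N+:6](=[CH2:9])[CH2-:4]`: the nitrogen N6 carries a positive formal charge, a vinyl group, a double bond to the methylene carbon C9 and a single bond to the carbon C4, which carries the negative formal charge. The other partner is `N[CH:3]=O`: its carbon C3 holds an amino group, a doubly bound oxygen and the hydrogen H3. The product is `C=C[N:6]([CH3:9])[CH2:4][C:3](N)=O`.

Reading one side against the other gives the list of changes. C4-C3 forms, and this joins the two molecules. C9-H3 forms, and this turns the methylene end into a methyl group on N6. C3-H3 breaks. The atoms C3, H3, C9, N6 and C4 make up the reacting set, so the transition state has a ring of five atoms.

The drawing says nothing beyond that, and a sceptic has several things to ask. Does the path run through in one go, or does it pause? Where on the way does the top lie? How far has each of the three bonds come at the top? How high is that top?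

A word on the measures is needed ahead of any answer: bond orders are Wiberg bond orders in the IAO basis and charges are IAO charges. The energies need their convention as well: unless something else is named, an energy here is an electronic energy at B3LYP-D3(BJ)/def2-SVP in the gas phase, and a barrier is counted from the complex of the two partners.

On the question of a pause, the calculation finds that the path runs in one stage.

Now to the top itself, where the thing to look at is the hydrogen H3 between its two carbons, and the gap between C4 and C3. According to the calculation, 43% into the stretch of the path in which the bonds change, the electronic energy at B3LYP-D3(BJ)/def2-SVP in the gas phase stands at 14.0 kcal/mol above the complex of the two partners; C4-C3 is 2.22 Å long (bond order 0.33), C9-H3 is 1.56 Å long (0.33), C3-H3 is 1.28 Å long (0.58). Is this the place of the saddle point? Indeed, the transition state lies at 43% of the stretch of the path in which the bonds change. How is that position to be graded? By the calculation, judged by how far the bond changes have come, the transition state is early.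

Which of the two new bonds has come further there? The calculation finds that C9-H3 and C4-C3 are about equally far along at the transition state. And the hydrogen, does it leave C3 at the pace at which it arrives at C9? Here C9-H3 and C3-H3 are about equally far along at the transition state.

How high is the top? For the path itself the calculation gives a barrier of 14.0 kcal/mol in electronic energy above the complex of the two partners at B3LYP-D3(BJ)/def2-SVP in the gas phase. A sceptic asks whether a second method gives the same figure on the same geometries, and the calculation there yields a barrier of 17.0 kcal/mol in electronic energy above the complex of the two partners at ωB97M-V/def2-TZVP//B3LYP-D3(BJ)/def2-SVP in the gas phase.

What remains is the product end. The things to look at are the length of the link between C4 and C3, the place of H3 on its new carbon, and the energy. In the calculation, 99% into the stretch of the path in which the bonds change, the electronic energy at B3LYP-D3(BJ)/def2-SVP in the gas phase stands at -39.4 kcal/mol above the complex of the two partners; C4-C3 is 1.80 Å long (bond order 0.82), C9-H3 is 1.12 Å long (0.93), C3-H3 is 2.23 Å long (0.02).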